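Start with what sits on or next to the reacting atoms in `C[C:7](=[CH2:2])[C:9](F)=[CH2:1].[CH2:5]=[O:3]>>C[C:7]1=[C:9](F)[CH2:1][O:3][CH2:5][CH2:2]1`. As drawn, from left to right, this step is a hetero-Diels-Alder reaction of a diene with a heterodienophile.

The diene `[CH2:2]=[C:7](C)[C:9](=[CH2:1])F` is a chain of four carbons, C2, C7, C9 and C1. Its two double bonds are C2-C7 and C9-C1, and the single bond C7-C9 joins them. The two outer carbons, C1 and C2, are bare methylene ends, each with two hydrogens and no other group. The substituents sit on the two inner carbons, one atom in from those ends: C7, beside C2, carries a methyl group, and C9, beside C1, carries a fluorine. The two ends of the diene therefore have different neighbours.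

The partner `[CH2:5]=[O:3]` is formaldehyde, with the double bond C5-O3. C5 carries two hydrogens, and O3 carries no group at all. This partner also has two different ends, one carbon and one oxygen.

The drawn product shows how the ends pair up. The formaldehyde carbon C5 joins C2, the end beside the methyl-bearing carbon, and the oxygen O3 joins C1, the end beside the fluorine-bearing carbon. Two bonds form: the carbon-carbon bond C2-C5 and the carbon-oxygen bond C1-O3. C2-C7 drops to a single bond. C9-C1 drops to a single bond. C5-O3 drops to a single bond. C7-C9 rises to a double bond.

New in `C[C:7]1=[C:9](F)[CH2:1][O:3][CH2:5][CH2:2]1` is a six-membered ring of five carbons and one oxygen. Its one double bond lies between C7, which bears the methyl group, and C9, which bears the fluorine.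

Gas phase, electronic energies, barriers from the separated molecules; the geometries come from B3LYP-D3(BJ)/def2-SVP. This step's barrier is 18.9 kcal/mol at B3LYP-D3(BJ)/def2-SVP and 24.6 kcal/mol at ωB97M-V/def2-TZVP: it moves by +5.7 kcal/mol. Of its class 638 steps are computed alike: for them that move has a median of +5.2 kcal/mol, and eight of ten lie between +1.3 kcal/mol and +9.4 kcal/mol: this step lies inside that span. Add the class's median to a barrier at B3LYP-D3(BJ)/def2-SVP: in eight of ten or more of these steps the sum lay within 4.2 kcal/mol of the barrier at ωB97M-V/def2-TZVP; on a next step of the class allow for as much. For this step the sum is 24.1 kcal/mol and the barrier at ωB97M-V/def2-TZVP 24.6 kcal/mol: 0.5 kcal/mol apart, within the allowance.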